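Let us put both reactions on the board and read what is drawn. The methyl member is `[H]/[N:9]=[N:5]/C.[CH3:2][CH2:8][CH3:1]>>C[N:5]([NH2:9])[CH3:1].[CH2:2]=[CH2:8]`, the aminomethyl member is `[CH3:2][CH2:8][CH3:1].[H]/[N:9]=[N:5]/CN>>[CH2:2]=[CH2:8].NC[N:5]([NH2:9])[CH3:1]`. In each, propane meets a diazene. Between reactants and products, N9-H2 forms and C1-N5 forms, while H2-C2 breaks and C1-C8 breaks. C8-C2 rises to a double bond, which gives ethene, and N5-N9 drops to a single bond. At the transition state the reacting atoms form a ring of six atoms.

What is changed? Only the group on N5. In one diazene, `[H]/[N:9]=[N:5]/C`, that group is a methyl; in the other, `[H]/[N:9]=[N:5]/CN`, it is an aminomethyl. The group sits on an atom that receives a new bond, and the added amino nitrogen stands two bonds out from N5.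

What would one expect from the structures alone? The forecaster reasoned that the barrier would depend on how well N5 takes up the incoming carbon and how well N9 takes up the hydrogen. It reasoned that the amino nitrogen would pull density away from N5 through the bonds, and that this would weaken the developing bond to C1. The forecaster thought the same pull would leave N9 less ready to accept H2. A helping contact from the amino nitrogen to the arriving hydrogen could be imagined, but the forecaster expected any gain from it to cancel against a like contact in the reactant. The forecaster therefore expected the methyl member to have the lower barrier, with a gap to match a remote effect.

Before any energy goes on the board, our convention: barriers are counted from the separate reactants, each as the data set optimised it on its own; unless something else is named they are given in electronic energy, in the gas phase, at B3LYP-D3/TZVP. The energies are the RGD1 data set's own, at B3LYP-D3/TZVP; the set assigned each saddle point to its reaction with a trained classifier and reports no path followed from any of them at a DFT level; bond orders and charges are ours, at B3LYP-D3(BJ)/def2-SVP on the data set's geometries. On which member it is: the blind forecast that the methyl member would have the lower barrier holds: the barrier in electronic energy at B3LYP-D3/TZVP in the gas phase (above the separate reactants, each as the data set optimised it on its own) for the methyl member, 85.8 kcal/mol, is lower than that for the aminomethyl member, 88.3 kcal/mol. As for the size of the separation, the blind forecast of 1.5 kcal/mol for the gap by which the methyl member would lie below the other, both barriers taken in electronic energy at B3LYP-D3/TZVP in the gas phase (above the separate reactants, each as the data set optimised it on its own), came out 1.0 kcal/mol too small, which counts as a hit. Written as one difference, the barrier in electronic energy at B3LYP-D3/TZVP in the gas phase (above the separate reactants, each as the data set optimised it on its own) of the aminomethyl member lies 2.5 kcal/mol above that of the methyl member.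

Now we look at each saddle point. A word on the quantities: charges are IAO charges and bond orders are Wiberg bond orders in the IAO basis, at B3LYP-D3(BJ)/def2-SVP on the data set's geometries. The changed group stands on N5. We ask about its new bond to carbon in the methyl member: C1-C8 is further along than C1-N5 at the transition state of the methyl member, and N9-H2 is further along than C1-N5 at the transition state of the methyl member. For the hydrogen there, at the transition state of the methyl member, H2-C2 and N9-H2 are about equally far along, and H2-C2 is further along than C1-C8 at the transition state of the methyl member.

The same questions go to the aminomethyl member: C8-C1 is further along than N5-C1 at the transition state of the aminomethyl member, and N9-H2 is further along than N5-C1 at the transition state of the aminomethyl member. For its hydrogen, C2-H2 and N9-H2 are about equally far along at the transition state of the aminomethyl member, and at the transition state of the aminomethyl member, C8-C1 is less advanced than C2-H2.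

On position, the transition state is central in both members. Side by side, the two members are about the same in the mean share of their change in bond order that the four forming and breaking bonds have made, the charge on H2, the charge on C2, the charge on C8, the charge on C1, the charge on N9 and the synchronicity, all at the transition state. On the substituted nitrogen itself, the charge on N5 at the transition state of the aminomethyl member, -0.18 e, is more negative than that at the transition state of the methyl member, -0.15 e. What remains is the product side: the reaction energy in electronic energy at B3LYP-D3/TZVP in the gas phase (between the molecules of the two sides, each as the data set optimised it on its own) for the aminomethyl member, 12.3 kcal/mol, is higher than that for the methyl member, 10.2 kcal/mol.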